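`COC(=O)[CH2:4][C:2]1([Se@@:3](C)=[O:9])CCCC1`

Which bonds have to be made and broken among H4, O9, C4, C2 and Se3? You read them off the reaction as drawn: `COC(=O)[CH2:4][C:2]1([Se@@:3](C)=[O:9])CCCC1>>COC(=O)[CH:4]=[C:2]1CCCC1.C[Se:3][OH:9]`. The step drawn here, read from left to right, is a selenoxide syn elimination.

H4-O9 forms, H4-C4 breaks and C2-Se3 breaks. C4-C2 rises to a double bond.

What are you starting from? The reactant is a methyl ester, and C4 is the carbon next to its carbonyl group; there you find H4, one further hydrogen and the bond to C2. The same molecule holds a five-membered ring of carbons. C2 is one of them, with two ring methylene groups as neighbours, and it also bears C4 and Se3. And what does Se3 carry? A methyl group and O9, drawn doubly bonded to it.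

What comes out? You get two molecules. One is an unsaturated methyl ester, with C4 bearing one hydrogen and the ester group. The other is a small selenium compound, in which Se3 bears the methyl group and a single bond to O9, and O9 bears the former H4.

Every barrier is taken from the reactant at its lowest located minimum; the geometries are those optimised in the gas phase, and a solvent model enters by single-point energies on them; every barrier here is an electronic energy at B3LYP-D3(BJ)/def2-SVP. This step's barrier is 15.0 kcal/mol in the gas phase and 15.4 kcal/mol in a conductor-like polarizable continuum model of toluene: a change of +0.4 kcal/mol. In the class as counted, 134 steps, a median shift of +1.1 kcal/mol is found, and a span of +0.4 kcal/mol to +1.5 kcal/mol for eight of ten; this step is one of the counted; it lies at the lower edge of that span. If a further step of this class is in question, the estimate of the barrier in the conductor-like model of toluene is the value in the gas phase plus 1.1 kcal/mol; that estimate has a margin of 0.7 kcal/mol, the farthest that the span runs from its median; no error of a continuum model is in that margin, only the spread of the shift; the margin of this class is larger than half of its median shift (0.7 kcal/mol against 1.1 kcal/mol): in eight of ten counted steps the barrier shifts the same way, by +0.4 kcal/mol at one end and +1.5 kcal/mol at the other. Carried out on this step, the rule gives 15.0 kcal/mol plus 1.1 kcal/mol, that is 16.1 kcal/mol, beside 15.4 kcal/mol computed in the conductor-like model of toluene, so that 0.7 kcal/mol lies between the two, inside the margin; had nothing been added, only 0.4 kcal/mol would lie between the two: this step is served better without the rule.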